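`C[C@@:4]1([CH:3]=O)[CH:9]=[CH:8][CH:6]=[C:7]1C1CCCC1`

A methyl group and a formyl group share the ring carbon C4 in the reactant, and a cyclopentyl group stands on the adjacent ring carbon C7: `C[C@@:4]1([CH:3]=O)[CH:9]=[CH:8][CH:6]=[C:7]1C1CCCC1>>C[C:4]1=[CH:9][CH:8]=[CH:6][C@:7]1(C1CCCC1)[CH:3]=O`. As drawn, from left to right, this step is a [1,5]-sigmatropic shift of an acyl group around a cyclopentadiene ring.

The reactant is a cyclopentadiene whose five-membered ring runs through C4, C9, C8, C6 and C7. C4 is the saturated ring member: its four bonds go to C9, C7, the methyl carbon and the formyl carbon C3, and it is drawn as a stereocentre. The ring double bonds in the reactant are C8-C9 and C7-C6, linked through the single bond C6-C8. C7 bears the cyclopentyl group, and C9, C8 and C6 each bear one hydrogen. C3 carries one hydrogen and a doubly bonded oxygen, and it is the ring-bound carbon of the formyl group.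

At C3, C3-C4 breaks and C3-C7 forms, and C3 keeps its hydrogen and its oxygen. Around the ring, in the same step, C4-C9 rises to a double bond, C6-C8 rises to a double bond, C7-C6 drops to a single bond and C8-C9 drops to a single bond. The product is again a cyclopentadiene, with the same five ring carbons. Its new saturated ring member is C7, which now bears the cyclopentyl group and the formyl group and is drawn as a stereocentre, while C4 is a ring alkene carbon bearing the methyl group alone.

Gas phase, electronic energies, barriers from the reactant at its lowest located minimum; the geometries come from B3LYP-D3(BJ)/def2-SVP. +0.2 kcal/mol: by so much this step's barrier moves from B3LYP/def2-SVP, 13.6 kcal/mol, to B3LYP-D3(BJ)/def2-SVP, 13.8 kcal/mol. In its class, 60 steps computed alike, the same change comes to +0.3 kcal/mol in the median and to between -0.4 kcal/mol and +1.2 kcal/mol in eight of ten: this step lies inside that span. Between B3LYP/def2-SVP and B3LYP-D3(BJ)/def2-SVP the class's median move is small, +0.3 kcal/mol: on a next step of this class computed alike it is the allowance that counts: 0.9 kcal/mol around the barrier at B3LYP/def2-SVP with the median added, as in eight of ten or more of these steps. Tried on this step: 13.9 kcal/mol expected, 13.8 kcal/mol found at B3LYP-D3(BJ)/def2-SVP: off by 0.1 kcal/mol, inside the allowance.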